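In `C=[N:2][CH2:7][C:4](C)(N)[O:5]C>>C=[N:2][C:4](C)(N)[CH2:7][O:5]C`, the reacting carbon C4 carries a methyl group, an amino group and the methoxy oxygen O5, and its neighbour C7 is a methylene carbon attached to the imine nitrogen N2. A class here gathers steps in which the same bonds change; in this step a carbon-nitrogen bond forms, a carbon-oxygen bond forms, a carbon-nitrogen bond breaks and a carbon-oxygen bond breaks; its fellow members are steps that start from one molecule, from two public data sets, recomputed here. Of a structure only the changing bonds, and which of them have an atom in common, decide on membership; 10 non-hydrogen atoms is the largest member's size. The reactant `C=[N:2][CH2:7][C:4](C)(N)[O:5]C` is an open-chain, uncharged molecule. At one end of the chain, N2 holds a double bond to a terminal methylene carbon and a single bond to C7; at the other end, O5 links C4 to a methyl group. C4 bears four groups and carries no hydrogen, and C7 carries two hydrogens. At C4, the C4-O5 bond breaks and the C4-N2 bond forms. At C7, the C7-N2 bond breaks and the C7-O5 bond forms. At the saddle point, the reacting atoms C4, N2, C7 and O5 form a ring of four atoms. In the product `C=[N:2][C:4](C)(N)[CH2:7][O:5]C`, the new C4-N2 bond places the imine nitrogen on C4, which now bears N2, C7, the methyl group and the amino group, and the new C7-O5 bond makes C7 a methylene carbon between C4 and the methoxy oxygen. Counted from the minimum at the reactant end of the path: electronic energies, gas phase, geometries from B3LYP-D3(BJ)/def2-SVP throughout. From B3LYP/def2-SVP to B3LYP-D3(BJ)/def2-SVP this step's barrier goes from 76.7 kcal/mol to 76.5 kcal/mol: by -0.2 kcal/mol. The 107 steps of its class computed alike show -0.2 kcal/mol in the median for that change, eight of ten between -0.8 kcal/mol and +0.3 kcal/mol: this step lies inside that span. The class's median move is small, -0.2 kcal/mol, so it is the allowance that counts; the barrier at B3LYP-D3(BJ)/def2-SVP of a next step computed alike is estimated by its barrier at B3LYP/def2-SVP with the class's median added, give or take 0.6 kcal/mol: of the steps counted, eight of ten or more bear that out. On this step itself the barrier at B3LYP/def2-SVP lies 0.2 kcal/mol from the one at B3LYP-D3(BJ)/def2-SVP; the median added brings it to 76.5 kcal/mol, 0.0 kcal/mol away: within the allowance. This step belongs to the 107 steps counted.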